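This case rests on two reactions drawn alike. The ethyl member runs as `CC[C:8](=[C:2]=[O:9])[C:10](C)=[O:1].C1C[C:6](=[O:5])C1>>CC[C:8]1=[C:10](C)[O:1][C:6]2(CCC2)[O:5][C:2]1=[O:9]`. In `CC[C:8](=[C:2]=[O:9])[C:10](C)=[O:1]` the ethyl group sits on C8, and C8 also bears the ketene unit of C2 and O9 and the acetyl group of C10 and O1. The partner `[O:5]=[C:6]1CCC1` offers its carbonyl group, C6 and O5. O1-C6 and C2-O5 are the two bonds that form, and each links the two molecules. The drawn product `CCC1=C(C)OC2(CCC2)OC1=O` holds a six-membered ring with two ring oxygens.

The oxazol-2-yl member differs at one place: `C[C:10](=[O:1])[C:8](=[C:2]=[O:9])c1ncco1` carries the oxazol-2-yl group on C8 where the other member has its ethyl group, and the partner stays the same. C8 forms no new bond in either member. It stands directly next to C2, an atom that does.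

From the structures one would expect the attack of O5 on C2 to be the decisive event. The forecaster reasoned that the barrier should depend on how electrophilic C2 is and on how well the framework accommodates developing negative charge. The forecaster expected the ethyl group to push electron density into the conjugated framework and to offer no way of spreading charge. The forecaster thought the oxazol-2-yl group would withdraw density by induction and through its pi system and would spread that charge. The forecaster concluded that the oxazol-2-yl member would have the lower barrier and estimated the gap.

Unless something else is named, an energy here is an electronic energy at ωB97M-V/def2-TZVP on geometries from B3LYP-D3(BJ)/def2-SVP in the gas phase, and a barrier is counted from the separated molecules. The blind forecast that the oxazol-2-yl member would have the lower barrier holds: the barrier in electronic energy above the separated molecules at ωB97M-V/def2-TZVP//B3LYP-D3(BJ)/def2-SVP in the gas phase for the ethyl member, 6.2 kcal/mol, is higher than that for the oxazol-2-yl member, 3.8 kcal/mol. On the size of the gap, the blind forecast of 2.5 kcal/mol for the gap by which the oxazol-2-yl member would lie below the other, both barriers taken in electronic energy above the separated molecules at ωB97M-V/def2-TZVP//B3LYP-D3(BJ)/def2-SVP in the gas phase, came out 0.1 kcal/mol too large, which counts as a hit. Between the two members, the barrier in electronic energy above the separated molecules at ωB97M-V/def2-TZVP//B3LYP-D3(BJ)/def2-SVP in the gas phase of the ethyl member lies 2.4 kcal/mol above that of the oxazol-2-yl member.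

The transition states come next. Charges are IAO charges and bond orders are Wiberg bond orders in the IAO basis, at B3LYP-D3(BJ)/def2-SVP. Next to C8 stands C2, and the new bond at C2 is C2-O5. In the optimised structures, the two members are about the same in the C2-O5 distance, the charge on O1, the charge on C2, the charge on C6 and the charge on O5, all at the transition state.

The other new bond is O1-C6. O1-C6 at the transition state of the oxazol-2-yl member, 2.33 Å, is longer than that bond at the transition state of the ethyl member, 2.27 Å. Within the oxazol-2-yl member, C2-O5 at the transition state of the oxazol-2-yl member, 1.98 Å, is shorter than O1-C6, 2.33 Å, and at the transition state of the oxazol-2-yl member, O1-C6 is less advanced than C2-O5. Within the ethyl member, O1-C6 at the transition state of the ethyl member, 2.27 Å, is longer than C2-O5, 1.99 Å. As for the position along the path, the transition state is early in both members.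

Two comparisons of energy remain. For the step as a whole, the reaction energy in electronic energy between the separate, relaxed molecules of the two sides at ωB97M-V/def2-TZVP//B3LYP-D3(BJ)/def2-SVP in the gas phase for the oxazol-2-yl member, -28.9 kcal/mol, is higher than that for the ethyl member, -30.2 kcal/mol. Returning to the barriers, the barrier in electronic energy above the separated molecules at B3LYP-D3(BJ)/def2-SVP in the gas phase for the oxazol-2-yl member, -0.7 kcal/mol, is lower than that for the ethyl member, 1.9 kcal/mol.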